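Looking at `COC(=O)[CH:4]=[N+:2]=[N-:9].COC(=O)[C:7]#[C:3]C(F)(F)F>>COC(=O)[C@@H:4]1[N:2]=[N:9][C:7](C(=O)OC)=[C:3]1C(F)(F)F`, the forecaster judged that both molecules carried strong electron-withdrawing groups. As drawn, from left to right, this step is a 1,3-dipolar cycloaddition of a diazo compound to an alkyne. Partner A is `COC(=O)[CH:4]=[N+:2]=[N-:9]`, which bears N2, C4 and N9, and partner B is `COC(=O)[C:7]#[C:3]C(F)(F)F`, which bears C3 and C7. C4-C3 and N9-C7 are the two bonds that form, and they close a five-membered ring of C4, N2, N9, C7 and C3. C4-N2 drops to a single bond, and C3-C7 drops from a triple to a double bond. In the product, C4 bears one ester group, C7 bears the other ester group and C3 bears the trifluoromethyl group.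

The forecaster reasoned that frontier-orbital overlap between the partners would be moderate. It thought that the activated partner B would keep the barrier down, but that the deactivated partner A would push the other way. From this balance the forecaster inferred a value for the barrier. The forecaster expected carbon-carbon bond formation to run ahead, with the soft dipole carbon C4 attacking the activated alkyne carbon C3. C4-C3 should therefore be the shorter forming bond at the saddle point, and N9-C7 should lag at a greater length. The forecaster reasoned that a strongly exothermic ring closure should place the transition state early, with both forming bonds still distant from their final lengths.

What follows is electronic energy at ωB97M-V/def2-TZVP on geometries from B3LYP-D3(BJ)/def2-SVP in the gas phase, with each barrier counted from the separated molecules, wherever nothing else is named. Of the two ways to pair the frontier orbitals of the partners, the gap from the HOMO of partner B to the LUMO of partner A at B3LYP-D3(BJ)/def2-SVP, 6.4 eV, is larger than the gap from the HOMO of partner A to the LUMO of partner B at B3LYP-D3(BJ)/def2-SVP, 4.7 eV. Bringing the two molecules into their saddle-point shapes carries a price, and the electronic distortion energy of partner A at B3LYP-D3(BJ)/def2-SVP in the gas phase, 16.6 kcal/mol, is larger than that of partner B, 10.9 kcal/mol. The interaction between the distorted partners then enters the balance: the 16.6 kcal/mol of electronic energy to distort partner A, the 10.9 kcal/mol of electronic energy to distort partner B and the electronic interaction energy of -20.5 kcal/mol between them add up to the barrier of 7.0 kcal/mol in electronic energy above the separated molecules at B3LYP-D3(BJ)/def2-SVP in the gas phase. On the same geometries, the step carries an 11.1 kcal/mol barrier above the separated molecules, in electronic energy at ωB97M-V/def2-TZVP//B3LYP-D3(BJ)/def2-SVP in the gas phase. The blind forecast of 14.0 kcal/mol for the barrier in electronic energy above the separated molecules at ωB97M-V/def2-TZVP//B3LYP-D3(BJ)/def2-SVP in the gas phase came out 2.9 kcal/mol too high. Across the whole step, the calculation finds a reaction energy that comes to -52.5 kcal/mol between the separate, relaxed molecules of the two sides, in electronic energy at ωB97M-V/def2-TZVP//B3LYP-D3(BJ)/def2-SVP in the gas phase.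

The geometry of the saddle point comes next, beginning with the carbon-carbon contact. The optimised structure has a C4-C3 distance of 2.14 Å at the transition state. The forecast of 2.20 Å for C4-C3 came out 0.06 Å too long, which counts as a hit. For the carbon-nitrogen contact, the same structure has an N9-C7 distance of 2.38 Å. The forecast of 2.50 Å for N9-C7 came out 0.12 Å too long, which counts as a hit. The finished ring has a C4-C3 distance of 1.49 Å at the product end of the path and an N9-C7 distance of 1.43 Å.

Distances alone leave open how much bonding has developed in the structure, and electronic measures address that question. By bond order is meant the Wiberg bond order in the IAO basis, by charge the IAO charge, at B3LYP-D3(BJ)/def2-SVP. The forming bonds stand at C4-C3 with a bond order of 0.35 at the transition state and N9-C7 with a bond order of 0.22. Among the bonds already present in the partners, the calculation has C4-N2 with a bond order of 1.25, C3-C7 with a bond order of 2.42 and N2-N9 with a bond order of 2.37. Charge has also moved between the two molecules: partner A has given up 0.20 e of charge at the transition state, and partner B has taken up 0.20 e of charge at the transition state. Along the path the bonds change in one stage, and along the path C4-C3 changes before N9-C7. Each forming bond can be placed on its own scale of progress: C4-C3 has covered 34% of the way to its product bond order at the transition state, and N9-C7 has covered 20% of the way to its product bond order. The two forming bonds have made 27% of their change in bond order on average. As to the position of the saddle point along the path, the blind forecast that the transition state would be early holds: the saddle point is early.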